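The forecaster thought at once of the small ring: the four reacting atoms would have to close a four-membered arrangement at the saddle point. The forecaster reasoned that such a four-centre step should suffer from poor orbital overlap and should demand distortion, so that the barrier was expected to be a high one among pericyclic processes. The forecaster argued that the amino group would help the developing triple bond only a little. It reasoned that the carbonyl group should make its carbon open to attack by the hydroxyl oxygen, which was expected to compensate in part. The forecaster concluded that the transition state would be late, with both breaking bonds expected to be stretched. The forecaster held that a carbon-carbon bond should stretch further than a carbon-oxygen bond before it gives, so the carbon-carbon distance was guessed to be the longer of the two.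

The structures themselves are quickly read. The reactant `C[C:8](=O)/[C:2](N)=[CH:7]\[OH:1]` carries an acetyl group and an amino group on C2 and a hydroxyl group on C7. The products are `C[C:8](=O)[OH:1]` and `N[C:2]#[CH:7]`. Between these pictures C8-O1 forms. C8-C2 breaks, and C7-O1 breaks. The hydroxyl oxygen O1 keeps its hydrogen in reactant and product alike. The ring of reacting atoms holds C8, C2, C7 and O1.

What does the saddle point look like? For the geometry the calculation gives 1.58 Å for C8-O1 and 1.80 Å for C8-C2 and 2.00 Å for C7-O1 at the transition state. A word on the electronic measures: bond orders are Wiberg bond orders in the IAO basis and charges are IAO charges, at B3LYP-D3(BJ)/def2-SVP on the data set's geometries. In these terms the calculation gives a C8-O1 bond order of 0.68 at the transition state and a C2-C7 bond order of 2.02. For the two breaking bonds, the bond order of C8-C2 at the transition state, 0.52, is larger than that of C7-O1, 0.33. On how far each changing bond has come: C8-O1 has made 62% of its change in bond order at the transition state, C8-C2 has made 47% of its change in bond order, and C7-O1 has made 68% of its change in bond order. On the pair that shares C8: at the transition state, C8-C2 is less advanced than C8-O1. On the two breaking bonds: at the transition state, C7-O1 is further along than C8-C2. Over the set, on average the three forming and breaking bonds stand at 59% of their change in bond order at the transition state, and the calculation assigns a synchronicity of 0.89 at the transition state. The charges in the ring are, by the calculation, a charge of 0.48 e on C8 at the transition state and a charge of -0.53 e on O1. The two carbons of the future alkyne carry, by the calculation, a charge of 0.04 e on C2 and a charge of -0.12 e on C7.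

The next question is how high the saddle point stands. By convention, energies are given in electronic energy at B3LYP-D3/TZVP in the gas phase, unless something else is named, and a barrier is counted from the reactant as the data set optimised it on its own. The energies are the RGD1 data set's own, at B3LYP-D3/TZVP; the set assigned the saddle point to this reaction with a trained classifier and reports no path followed from it at a DFT level; bond orders and charges are ours, at B3LYP-D3(BJ)/def2-SVP on the data set's geometries. For the forward step the calculation gives a barrier of 73.5 kcal/mol in electronic energy at B3LYP-D3/TZVP in the gas phase (above the reactant as the data set optimised it on its own). Between the two sides the calculation gives a reaction energy of 28.2 kcal/mol in electronic energy at B3LYP-D3/TZVP in the gas phase (between the molecules of the two sides, each as the data set optimised it on its own). For the back reaction, in which acid and alkyne recombine, the calculation gives a reverse barrier of 45.3 kcal/mol in electronic energy at B3LYP-D3/TZVP in the gas phase (above the separate products, each as the data set optimised it on its own).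

The guesses can now be set against these values, item by item. On the height: the blind forecast of 62.0 kcal/mol for the barrier in electronic energy at B3LYP-D3/TZVP in the gas phase (above the reactant as the data set optimised it on its own) came out 11.5 kcal/mol too low. On the character of the saddle point: the blind forecast that the transition state would be late does not hold: the transition state is central. On the carbon-carbon distance: the blind forecast of 2.10 Å for C8-C2 at the transition state came out 0.30 Å too long. On the carbon-oxygen distance: the forecast of 1.95 Å for C7-O1 came out 0.05 Å too short, which counts as a hit.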